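Look at the chain as drawn, `[H]/N=[CH:4]/[N:5]=[C:2](O)O`, and read it atom by atom. C4 carries the hydrogen H4, is doubly bonded to an outer imine nitrogen, and is singly bonded to N5. N5 is in turn doubly bonded to C2, and C2 bears two hydroxyl groups. Now look at where the step ends, `N=[C:4]=[N:5][CH:2](O)O`. What has to happen? C4-H4 breaks and C2-H4 forms. C4-N5 rises to a double bond, while C2-N5 drops to a single bond. H4 therefore travels from one carbon to the other across N5, and at the transition state the reacting atoms C4, N5, C2 and H4 form a ring of four atoms.

What would you say with nothing but these drawings? The forecaster reasoned that a hydrogen crossing from one carbon to the other over the nitrogen between them could not keep good overlap with both carbons at once, so the barrier should be very large. It thought that the two hydroxyl groups would make C2 a poorer taker of the hydrogen. The forecaster argued that a handover inside one tight ring should let the two bonds to H4 change together. It expected a path in one stage, with nothing hidden along the way. The forecaster judged that the product would lie above the reactant, so the transition state should be late.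

Now walk the path from the reactant end. Two conventions before you start: the level is B3LYP-D3(BJ)/def2-SVP in the gas phase and the energies are given in electronic energy, unless something else is named; a barrier is counted from the minimum at the reactant end of the path. Also, bond orders are Wiberg bond orders in the IAO basis.

Where does H4 stand near the start of the stretch? Keep your eye on its two distances, one to each carbon: at 9% of the stretch of the path in which the bonds change the electronic energy at B3LYP-D3(BJ)/def2-SVP in the gas phase is 54.1 kcal/mol above the minimum at the reactant end of the path, with C2-H4 at 1.82 Å (bond order 0.05), C4-H4 at 1.17 Å (0.82).

Move on and ask what H4 looks like at the top of the profile. Watch the same two distances and the same two bond orders: at 49% of that stretch the energy is 69.4 kcal/mol, with C2-H4 at 1.50 Å (bond order 0.37), C4-H4 at 1.44 Å (0.40).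

How high is that top? For this hydrogen shift the calculation finds a barrier in electronic energy above the minimum at the reactant end of the path at B3LYP-D3(BJ)/def2-SVP in the gas phase that comes to 69.4 kcal/mol. A single point on the same geometry yields a barrier in electronic energy above the minimum at the reactant end of the path at ωB97M-V/def2-TZVP//B3LYP-D3(BJ)/def2-SVP in the gas phase that comes to 70.3 kcal/mol.

Set that height against what was said in advance: the blind forecast of 62.0 kcal/mol for the barrier in electronic energy above the minimum at the reactant end of the path at B3LYP-D3(BJ)/def2-SVP in the gas phase came out 7.4 kcal/mol too low.

And the position of the saddle along the stretch? The blind forecast that the transition state would be late does not hold: judged by how far the bond changes have come, the transition state is central.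

On the profile as a whole, the forecast that the path would run in one stage holds: the path runs in one stage.

That leaves the sequence of C4-H4 and C2-H4. The forecast that the two bonds would change together along the path is left without a verdict here.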